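The question is how far and which way the barrier of one hydrogen transfer between neighbouring ring atoms differs between two kinds of calculation on one set of geometries, whether this step goes with its class, and what allowance a next step of that class needs.

In the reaction as drawn, `CC1(C)[N:6](C)[CH2:2]1>>CC1(C)[NH+:6](C)[CH-:2]1`, the reacting atoms are C2 and N6: N6 bears a methyl group, C2 bears two hydrogens, H2 among them, and the carbon bonded to both carries two methyl groups. In this step, as in every member of its class, a hydrogen-nitrogen bond forms and a carbon-hydrogen bond breaks; the members are steps that start from one molecule, all from two public data sets and recomputed here. In the steps of one class the same bonds change and the same ones share an atom; the members have at most 9 non-hydrogen atoms.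

The reactant is an aziridine, a three-membered ring of one nitrogen and two carbons, and it carries no formal charge. N6 has three bonds to carbon and holds no hydrogen as drawn. The ring carbon with the two methyl groups has no hydrogen either and takes no part in the bond changes. C2-H2 breaks, and H2 passes to the neighbouring N6, where N6-H2 forms. The product `C[NH+:6]1[CH-:2]C1(C)C` is new in that one bond: N6 now bears the former H2 and a formal positive charge, and C2 bears one hydrogen and a formal negative charge, both charges standing on adjacent atoms of one neutral molecule.

Gas phase, electronic energies, barriers from the minimum at the reactant end of the path; the geometries come from B3LYP-D3(BJ)/def2-SVP. The barrier of this step: 68.5 kcal/mol at B3LYP/def2-SVP; 68.0 kcal/mol at B3LYP-D3(BJ)/def2-SVP; the move, -0.5 kcal/mol. That move has a median of -0.2 kcal/mol in its class (223 steps computed alike) and runs from -0.6 kcal/mol to +0.2 kcal/mol in eight of ten: this step lies inside that span. A small median move, -0.2 kcal/mol: the allowance is what to mind; the barrier at B3LYP-D3(BJ)/def2-SVP of a next step computed alike is estimated by its barrier at B3LYP/def2-SVP with the class's median added, give or take 0.4 kcal/mol: it held in eight of ten or more of these steps. Taken as it is, this step's barrier at B3LYP/def2-SVP misses the one at B3LYP-D3(BJ)/def2-SVP by 0.5 kcal/mol; the class's median added gives a sum of 68.3 kcal/mol, 0.3 kcal/mol away: within the allowance. This step belongs to the 223 steps counted.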